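Start with what sits on the reacting atoms, and read it straight off the drawing: `C=[N:3][CH3:5].C/[N:8]=[CH:6]/O>>C=[N:3][CH:6](O)[N:8](C)[CH3:5]`. The steps of its class are taken from two public data sets and computed anew: those in which the same pattern of bonds between the same elements forms, breaks and changes in order.

What is the left-hand molecule? You have an imine there: N3 carries a methylene end through a double bond and the methyl group C5 through a single bond, and those are its two neighbours. And the right-hand molecule? Look at C6, which bears one hydrogen and a hydroxyl group and is joined by a double bond to N8. N8 in turn carries a methyl group of its own. You see two nitrogens and two carbons among the reacting atoms, and neither molecule shows a ring or a formal charge as drawn.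

Now, which bonds change? Two bonds form and one breaks, and you can find them by asking where each labelled atom ends up. Take C5: C5-N3 breaks and N8-C5 forms, so this methyl group passes from one nitrogen to the other. Take C6: C6-N3 forms, so the two molecules are joined at this carbon, and C6-N8 drops to a single bond. The hydroxyl group and the hydrogen stay on C6 throughout, and the methylene end stays on N3 through its double bond.

What is new in the product? C6 now bears four single-bonded neighbours: the hydroxyl group, its hydrogen, N3 and N8. N8 bears two methyl groups, and N3 has C6 where C5 stood. How do the reacting atoms stand at the saddle point? There N3, C5, N8 and C6 form a ring of four atoms.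

The geometries come from B3LYP-D3(BJ)/def2-SVP; the barriers, electronic energies in the gas phase, count from the separated molecules. This step's barrier reads 74.4 kcal/mol at B3LYP/def2-SVP and 67.9 kcal/mol at B3LYP-D3(BJ)/def2-SVP, a move by -6.5 kcal/mol. Eight of ten of the 106 steps of its class computed alike show a move between -8.1 kcal/mol and -5.1 kcal/mol, with a median of -6.7 kcal/mol: this step lies inside that span. In eight of ten or more of these steps the class's median, added to the barrier at B3LYP/def2-SVP, gave the barrier at B3LYP-D3(BJ)/def2-SVP to within 1.6 kcal/mol: on a next step of the class computed alike allow for that much. On this step itself 74.4 kcal/mol with the median added gives 67.7 kcal/mol, 0.2 kcal/mol from the 67.9 kcal/mol at B3LYP-D3(BJ)/def2-SVP: within that allowance; taken as it is, the barrier at B3LYP/def2-SVP misses that at B3LYP-D3(BJ)/def2-SVP by 6.5 kcal/mol; this step is itself among the 106 steps counted.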